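`COC(=O)[C@@H]1[C@@H](C(C)=O)[C@H:7]2[N:5]=[N:2][C@:1]1(C)[N:4]=[N:6]2`

Start with the groups around C1 and C7, the two carbons that lose a bond to nitrogen in this drawing: `COC(=O)[C@@H]1[C@@H](C(C)=O)[C@H:7]2[N:5]=[N:2][C@:1]1(C)[N:4]=[N:6]2>>COC(=O)[C@@H]1[C@@H](C(C)=O)[CH:7]=[N:5][N:2]=[C:1]1C.[N:6]#[N:4]`. As drawn, from left to right, this step is a retro-Diels-Alder loss of dinitrogen from the bicyclic adduct of an azine and an alkene.

As a bench chemist I read the reactant `COC(=O)[C@@H]1[C@@H](C(C)=O)[C@H:7]2[N:5]=[N:2][C@:1]1(C)[N:4]=[N:6]2` by its bridgeheads. C1 carries a methyl group and has no hydrogen, while C7 carries a hydrogen and no carbon substituent outside the cage. Three bridges of two atoms each join these two carbons. One bridge is N2 and N5, joined by a double bond. Another is N4 and N6, also joined by a double bond. The third is a pair of ring carbons, each with one hydrogen, and this pair holds the remaining substituents. The ring carbon bonded to C1 bears the methyl ester group, and the ring carbon bonded to C7 bears the acetyl group. Neither carbonyl carbon is bonded directly to C1 or C7: each stands one ring carbon away from its bridgehead. So each end of the molecule has its own set of neighbours, with methyl and ester at the C1 end, hydrogen and acetyl at the C7 end.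

Now the bonds. C1-N4 breaks and N6-C7 breaks, and these are the two links that hold the N4 and N6 bridge in the cage. No bond forms between atoms that were apart in the reactant. N4 and N6 leave as dinitrogen, `[N:6]#[N:4]`, and the N4-N6 bond rises to a triple bond. One molecule gives two.

What stays behind is `COC(=O)[C@H]1[C:1](C)=[N:2][N:5]=[CH:7][C@@H]1C(C)=O`, a six-membered ring made of C1, N2, N5, C7 and the two substituted ring carbons. In this ring C1-N2 rises to a double bond and C7-N5 rises to a double bond, while N5-N2 drops to a single bond. The methyl group stays on C1, and C7 keeps its hydrogen, so both former bridgeheads are now carbons of carbon-nitrogen double bonds. The ester and acetyl groups stay on their own ring carbons, and the drawing shows no bond to either of those carbons made or broken.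

Energies are electronic, at B3LYP-D3(BJ)/def2-SVP in the gas phase, counted from the minimum at the reactant end of the path; how far a bond has come means the share made of its change in Wiberg bond order between the path's two ends. This step's barrier is 9.1 kcal/mol and its reaction energy -37.2 kcal/mol. At the saddle point C1-N4 measures 1.83 Å (bond order 0.55) and N6-C7 measures 1.78 Å (bond order 0.59). The 376 steps of its class, computed alike, have a median of 39% for how far the two breaking bonds have come at the saddle point, and eight of ten lie between 36% and 42%; here it is 41% on the mean: this step lies at the upper edge of that span, within a point of its end. Cut in two at their median reaction energy, -35.3 kcal/mol, these steps stand so: the more downhill half has its saddle points at a median of 38%, the other half at 39%: within a point of each other: in this class the two halves do not part; this step is of the more downhill half. Three classes computed alike, in the order of their median reaction energies, each with that median and with the median of how far the bonds have come at its saddle points: this step's class, 376 steps: -35.3 kcal/mol, 39%; a 1,3-dipolar cycloaddition of a nitrile oxide to a carbonyl group, 72 steps: -27.9 kcal/mol, 30%; a five-centre loss of nitrous acid from a nitroalkane, 46 steps: +17.8 kcal/mol, 61%. Eight of ten or more of the steps of this step's class keep within 3 points of its median; allow for as much on a next step of the class.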